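Start with what is drawn. The azide `Cc1ccc([N:8]=[N+:6]=[N-:1])cc1` is a chain of three nitrogens: N8 carries the tolyl ring, N6 sits in the middle with the formal positive charge, and N1 is the free end with the formal negative charge. The partner `C[C:5]1=[CH:3]C1` is a three-membered ring with one double bond, C3-C5. C5 bears a methyl group and C3 bears a hydrogen. The two ends of the azide differ and the two alkene carbons differ, so there are two ways to pair them.

In the path named methyl-bearing carbon at terminal nitrogen, N8-C3 forms and N1-C5 forms, giving `Cc1ccc([N:8]2[N:6]=[N:1][C@@:5]3(C)C[C@@H:3]23)cc1`. In the path named methyl-bearing carbon at substituted nitrogen, N8-C5 forms and N1-C3 forms, giving `Cc1ccc([N:8]2[N:6]=[N:1][C@H:3]3C[C@:5]32C)cc1`. In either case C3-C5 and N6-N8 drop to single bonds, and the reacting atoms form a ring of five atoms at the transition state.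

The forecaster reasoned that the methyl group would act as a donor and make C3 the more nucleophilic carbon of the alkene. It thought that N1 would be the more electrophilic end of the azide. The forecaster argued that the leading interaction would run from the alkene to the azide, so that C3 should pair with N1 and C5 with N8. The forecaster judged that having the aryl group and the methyl group on neighbouring ring atoms would count against this pairing only slightly. The forecaster expected that the path with the methyl-bearing carbon at the substituted nitrogen would have the lower barrier.

A word on conventions: unless something else is named, an energy here is an electronic energy at ωB97M-V/def2-TZVP on geometries from B3LYP-D3(BJ)/def2-SVP in the gas phase, and a barrier is counted from the separated molecules. On the two barriers, the blind forecast that the methyl-bearing carbon at substituted nitrogen path would have the lower barrier does not hold: the barrier in electronic energy above the separated molecules at ωB97M-V/def2-TZVP//B3LYP-D3(BJ)/def2-SVP in the gas phase on the methyl-bearing carbon at terminal nitrogen path, 15.9 kcal/mol, and that on the methyl-bearing carbon at substituted nitrogen path, 15.1 kcal/mol, are about the same.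

Now each saddle point in turn. For the bonds and charges, bond orders are Wiberg bond orders in the IAO basis and charges are IAO charges, at B3LYP-D3(BJ)/def2-SVP. The optimised structure with C5 on N1 shows this: N8-C3 at the transition state of the methyl-bearing carbon at terminal nitrogen path, 2.25 Å, and N1-C5, 2.23 Å, are about the same. As for progress along those two bonds, at the transition state of the methyl-bearing carbon at terminal nitrogen path, N1-C5 and N8-C3 are about equally far along. With C5 on N8 the two new bonds look different: N1-C3 at the transition state of the methyl-bearing carbon at substituted nitrogen path, 2.19 Å, is shorter than N8-C5, 2.31 Å. On where the saddle points lie along the way from reactants to product, the transition state is early in both paths.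

What about the charges on the two azide ends? At the aryl-bearing nitrogen, the charge on N8 at the transition state of the methyl-bearing carbon at terminal nitrogen path, -0.18 e, is more positive than that at the transition state of the methyl-bearing carbon at substituted nitrogen path, -0.21 e. At the free end, the charge on N1 at the transition state of the methyl-bearing carbon at terminal nitrogen path, -0.16 e, and that at the transition state of the methyl-bearing carbon at substituted nitrogen path, -0.14 e, are about the same. On the carbon side, the first path has a charge of -0.13 e on C3 at the transition state of the methyl-bearing carbon at terminal nitrogen path and a charge of 0.01 e on C5. The second path has a charge of -0.17 e on C3 at the transition state of the methyl-bearing carbon at substituted nitrogen path and a charge of 0.05 e on C5.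

The products come next: the reaction energy in electronic energy between the separate, relaxed molecules of the two sides at ωB97M-V/def2-TZVP//B3LYP-D3(BJ)/def2-SVP in the gas phase on the methyl-bearing carbon at terminal nitrogen path, -55.4 kcal/mol, is lower than that on the methyl-bearing carbon at substituted nitrogen path, -54.1 kcal/mol.

The barriers can also be taken at the level of the geometries, where the barrier in electronic energy above the separated molecules at B3LYP-D3(BJ)/def2-SVP in the gas phase on the methyl-bearing carbon at terminal nitrogen path, 10.3 kcal/mol, and that on the methyl-bearing carbon at substituted nitrogen path, 9.4 kcal/mol, are about the same.

Back to the fork itself. In the calculation, the barrier in electronic energy above the separated molecules at ωB97M-V/def2-TZVP//B3LYP-D3(BJ)/def2-SVP in the gas phase of the methyl-bearing carbon at substituted nitrogen path and that of the methyl-bearing carbon at terminal nitrogen path lie 0.8 kcal/mol apart, which counts as about the same. For the choice between the two pairings, the methyl-bearing carbon at substituted nitrogen path and the methyl-bearing carbon at terminal nitrogen path lie too close to name a winner.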